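`N[C@:8]1([CH2:3]O)[C:1](=O)[CH2:4]1`

Let us begin with the bonds. C3-C1 forms, C8-C3 breaks and C4-C1 breaks, and C8-C4 rises to a double bond. We write the whole change on the board as `N[C@:8]1([CH2:3]O)[C:1](=O)[CH2:4]1>>N[C:8]([C:1](=O)[CH2:3]O)=[CH2:4]`.

Now we read the starting material, `N[C@:8]1([CH2:3]O)[C:1](=O)[CH2:4]1`. C8, C1 and C4 make a ring of three carbons. C1 is the carbonyl carbon, C4 is a methylene, and C8 carries the amino group and the hydroxymethyl carbon C3. In `N[C:8]([C:1](=O)[CH2:3]O)=[CH2:4]` that ring is open. C3, still holding its hydroxyl group, is now attached to the carbonyl carbon C1. C8 keeps the amino group and its link to C1, and C4 is a terminal methylene end.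

So the hydroxymethyl group migrates from C8 to its neighbour C1, and C1 lets go of C4 in the same step. At the saddle point the reacting atoms C1, C3, C8 and C4 form a ring of four atoms.

What do we want to know? How high is the climb to that saddle point, and what does the step give back on the product side? And how far does each answer depend on the level at which the energy is evaluated, once the structures are fixed?

Before any energy goes on the board we state our convention: what follows is electronic energy at B3LYP-D3(BJ)/def2-SVP in the gas phase wherever nothing else is named, with each barrier counted from the minimum at the reactant end of the path.

For the climb at the geometry's own level, the optimised structures yield a barrier in electronic energy above the minimum at the reactant end of the path at B3LYP-D3(BJ)/def2-SVP in the gas phase that comes to 43.1 kcal/mol. On the product side we write down a reaction energy of -29.2 kcal/mol in electronic energy between the minima at the two ends of the path at B3LYP-D3(BJ)/def2-SVP in the gas phase.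

We take the nearest name next. The single points there come out with a barrier in electronic energy above the minimum at the reactant end of the path at B3LYP/def2-SVP//B3LYP-D3(BJ)/def2-SVP in the gas phase that comes to 43.0 kcal/mol. Against our starting line, going from B3LYP-D3(BJ)/def2-SVP to B3LYP/def2-SVP//B3LYP-D3(BJ)/def2-SVP, in electronic energy in the gas phase, moves the barrier, counted from the minimum at the reactant end of the path, by 0.1 kcal/mol, which counts as about the same. For the two ends of the path, this level has a reaction energy of -29.2 kcal/mol in electronic energy between the minima at the two ends of the path at B3LYP/def2-SVP//B3LYP-D3(BJ)/def2-SVP in the gas phase.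

Then comes the remaining level on our list. Here the calculation finds a barrier in electronic energy above the minimum at the reactant end of the path at ωB97M-V/def2-TZVP//B3LYP-D3(BJ)/def2-SVP in the gas phase that comes to 46.9 kcal/mol. Beside it on the board stands a reaction energy of -26.7 kcal/mol in electronic energy between the minima at the two ends of the path at ωB97M-V/def2-TZVP//B3LYP-D3(BJ)/def2-SVP in the gas phase. As for the shift, going from B3LYP-D3(BJ)/def2-SVP to ωB97M-V/def2-TZVP//B3LYP-D3(BJ)/def2-SVP, in electronic energy in the gas phase, raises the barrier, counted from the minimum at the reactant end of the path, by 3.8 kcal/mol.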